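What can I read from this step, and what margin do I keep on its barrier for a further step of its class?

Start with the groups in the drawing, `CO[C:4]([O:7][CH2:1][C:3](Cl)=[CH2:9])=[S:6]>>CO[C:4](=[O:7])[S:6][CH2:9][C:3](Cl)=[CH2:1]`: C4 carries a methoxy group, a double bond to S6 and a single bond to O7.

The step drawn here, read from left to right, is a [3,3] rearrangement of an O-allylic thiono compound to the S-allylic thiolo compound, drawn as one step.

O7 links C4 to the methylene carbon C1, and C1 is bonded to C3, which carries a chlorine atom and a double bond to the methylene carbon C9. In the step, S6-C9 forms and O7-C1 breaks. C4-O7 rises to a double bond, S6-C4 drops to a single bond, C1-C3 rises to a double bond and C3-C9 drops to a single bond. At the saddle point the reacting atoms form a ring of six atoms, a chair.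

Every barrier here is an electronic energy at B3LYP-D3(BJ)/def2-SVP; no structure was relaxed in a solvent model: each such model acts on the gas-phase geometries as they are; as its zero a barrier has the reactant at its lowest located minimum. This step's barrier is 29.3 kcal/mol in the gas phase and 27.6 kcal/mol in a conductor-like polarizable continuum model of toluene, a shift of -1.7 kcal/mol with the change of medium. Taking the 367 counted steps of the class together, this change of medium moves the barrier by -0.9 kcal/mol in the median; -1.3 kcal/mol to -0.3 kcal/mol covers eight of ten steps; this step is one of the counted; it lies below that span. Where a further step of this class comes in, the barrier in the conductor-like model of toluene is estimated as the one in the gas phase less 0.9 kcal/mol; the margin that goes with the estimate is 0.6 kcal/mol (so far does the span reach from its median); the margin is as wide as the shift scatters in the class and says nothing of a model's accuracy; more than half of the median shift is margin here (0.6 kcal/mol of 0.9 kcal/mol): the direction carries to a further step, the size much less so. This step's barrier by the rule is 29.3 kcal/mol less 0.9 kcal/mol, which is 28.4 kcal/mol, and the calculation in the conductor-like model of toluene has 27.6 kcal/mol, a distance of 0.8 kcal/mol, outside the margin; with nothing taken off the gap would be 1.7 kcal/mol.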